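The groups on and next to the reacting atoms can be read from the reaction as drawn: `C[CH:2]=[N+:7]=[N-:1].COC(=O)C1=CC(=O)[CH:8]=[CH:9]C1=O>>COC(=O)C1=CC(=O)[C@@H:8]2[C@@H:2](C)[N:7]=[N:1][C@@H:9]2C1=O`. As drawn, from left to right, this step is a 1,3-dipolar cycloaddition of a diazo compound to an alkene. The diazo partner is diazoethane. Its carbon C2 carries one methyl group and one hydrogen and is joined by a double bond to N7, the middle nitrogen, which has the formal positive charge. N7 is joined in turn by a double bond to the terminal nitrogen N1, which has the formal negative charge. The alkene partner is a para-benzoquinone with a methyl ester on its ring. The six-membered ring holds two carbonyl groups at opposite positions and two carbon-carbon double bonds. One of these double bonds has the ester group on one of its carbons and a hydrogen on the other, and it is unchanged in this step. The other is C8-C9, and each of its carbons bears one hydrogen and is bonded to a ring carbonyl carbon. The carbonyl beside C9 is attached to the ring carbon with the ester, and the carbonyl beside C8 is attached to the ring carbon with the hydrogen. Two new bonds are drawn: C2-C8 forms, and N1-C9 forms, with N1 on the ester side of the ring. C2-N7 drops to a single bond, and C8-C9 drops to a single bond. The product has a new ring of five atoms, C2, N7, N1, C9 and C8, fused to the six-membered ring at C8 and C9. This new ring contains a double bond between N7 and N1 and carries no formal charges. C2, C8 and C9 are now stereocentres, each with one hydrogen, and C2 also bears the methyl group. Gas phase, electronic energies, barriers from the complex of the two partners; the geometries come from B3LYP-D3(BJ)/def2-SVP. From the separated molecules this step's barrier at B3LYP-D3(BJ)/def2-SVP reads 1.1 kcal/mol; they first bind to a complex 10.9 kcal/mol below them, and from that complex the barriers here are counted. The depth of the complex is no sharp number here: in a double-zeta basis close partners borrow each other's basis functions, and that lowers both the complex and the transition state by a few kcal/mol against the separated molecules. 12.0 kcal/mol at B3LYP-D3(BJ)/def2-SVP, 11.6 kcal/mol at ωB97M-V/def2-TZVP: this step's barrier moves by -0.4 kcal/mol between the two. That move has a median of +2.0 kcal/mol in its class (674 steps computed alike) and runs from +1.0 kcal/mol to +3.0 kcal/mol in eight of ten: this step lies under the lower end of that span. A next step of this class computed alike: its barrier at B3LYP-D3(BJ)/def2-SVP plus the class's median, give or take 1.0 kcal/mol, is what to expect at ωB97M-V/def2-TZVP: it held in eight of ten or more of these steps. On this step itself 12.0 kcal/mol with the median added gives 14.0 kcal/mol, 2.4 kcal/mol from the 11.6 kcal/mol at ωB97M-V/def2-TZVP: outside that allowance; with nothing added the two barriers lie 0.4 kcal/mol apart; this step is itself among the 674 steps counted.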